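Notes to self on the step `C[CH2:2][C:1]1([C:3]#[CH:5])C[CH2:4]1>>C[CH2:2][CH2:4]C[C-:1]=[C:3]=[CH+:5]`. What the forecaster could see: the two drawn structures, the list of bonds that change, and what was being asked. What it could not see: any length, any bond order, any energy.

The structures first. The reactant `[CH:5]#[C:3][C:1]1([CH2:2]C)C[CH2:4]1` is a cyclopropane. C1 is a ring atom that carries both the ethynyl group, through C3, and the ethyl group, through C2. C4 is a ring methylene bonded to C1. In the product `[CH+:5]=[C:3]=[C-:1]C[CH2:4][CH2:2]C` there is an open chain, and the drawn formal charges sit on C1 and C5. Between the two pictures C2-C4 forms, C2-C1 breaks and C1-C4 breaks. The three reacting atoms C1, C2 and C4 make a ring of three at the transition state.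

Now the forecast. The forecaster reasoned that C1 would be left with two neighbours and two nonbonding electrons, a carbene written in an allenic form. It reasoned that the reactant offers no lone pair or leaving group that could ease the opening of the ring. The forecaster pictured C2 bridging C1 and C4 at the transition state, with both partial bonds expected to be long. The forecaster thought that the ethynyl group would spread the carbene's electrons over C3 and C5, but it judged that the product would remain very costly. The forecaster argued that opening the cyclopropane would not pay for the carbene. From there it inferred that the transition state should be late and should look like the carbene. C1-C4 was expected to be essentially broken there, and C2-C1 was expected to be mostly broken. For the barrier, the forecaster assumed a high-lying product and expected an extra cost for the bridged geometry.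

The saddle point and the energies at B97-D3/def2-mSVP are those of the data set of Grambow, Pattanaik and Green: electronic energies in the gas phase, each side as the set optimised it. The set checked that the motion of the imaginary mode fits the bonds that change and reports no path followed down from the saddle point. Bond orders (Wiberg, IAO basis) and IAO charges are ours, at B3LYP-D3(BJ)/def2-SVP on the set's geometries, as is any energy named at that level.

Geometry of the three-membered ring at the saddle point comes next in my notes. The calculation gives C2-C4 at 1.95 Å and C2-C1 at 2.08 Å and C1-C4 at 1.94 Å at the transition state. For reference, the two breaking bonds show a C2-C1 distance of 1.53 Å in the reactant and a C1-C4 distance of 1.52 Å. The new bond shows a C2-C4 distance of 1.54 Å in the product. On the two breaking bonds side by side: C1-C4 at the transition state, 1.94 Å, is shorter than C2-C1, 2.08 Å. On their bond orders: the bond order of C2-C1 at the transition state, 0.39, and that of C1-C4, 0.39, are about the same. The forming bond appears as C2-C4 with a bond order of 0.56 at the transition state.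

How far has each bond come? On the shares: C2-C1 has made 61% of its change in bond order, and C1-C4 has made 59% of its change in bond order. For the forming bond, C2-C4 has made 55% of its change in bond order. Averaged, the three forming and breaking bonds have made 58% of their change in bond order on average. The ethynyl side appears as C1-C3 with a bond order of 1.26 and C3-C5 with a bond order of 2.67. The charge at the carbon that gives up two bonds: the calculation gives C1 with a charge of 0.01 e in the reactant and C1 with a charge of -0.15 e at the transition state. The mode at the saddle point has a single imaginary frequency of 587i cm-1.

Energies. The calculation gives a barrier of 92.9 kcal/mol above the reactant. The step comes with a 48.5 kcal/mol reaction energy. For the back reaction the calculation gives a reverse barrier above the product that comes to 44.4 kcal/mol.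

Verdicts, item by item. On the bond to the ethyl group: the blind forecast of 2.05 Å for C2-C1 at the transition state came out 0.03 Å too short, which counts as a hit. On the ring bond: the forecast of 2.35 Å for C1-C4 came out 0.41 Å too long. On the position of the saddle point: the blind forecast that the transition state would be late does not hold: the saddle point is central. On the height: the blind forecast of 80.0 kcal/mol for the barrier came out 12.9 kcal/mol too low.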